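`C[C:9]([CH3:2])=[CH:5]/[CH:7]=[N:8]/C1CC1>>C[C:9](=[CH2:2])/[CH:5]=[CH:7]\[NH:8]C1CC1`

`C[C:9]([CH3:2])=[CH:5]/[CH:7]=[N:8]/c1cccc([N+](=O)[O-])c1>>C[C:9](=[CH2:2])/[CH:5]=[CH:7]\[NH:8]c1cccc([N+](=O)[O-])c1`

The two reactions shown share their class: either one, taken from left to right as drawn, is a [1,5] sigmatropic shift of hydrogen from a methyl group, cis to the imine carbon and facing the lone pair of nitrogen, to the nitrogen of a 1-azadiene, giving a dienamine.

The cyclopropyl member and the 3-nitrophenyl member share one reacting chain of five heavy atoms: N8 is double-bonded to C7, C7 is single-bonded to C5, C5 is double-bonded to C9, and C9 carries two methyl groups, one of which has the carbon C2 bearing the hydrogen H2. This imine stands on the left-hand side of each reaction. On the right-hand side stands the dienamine, in which C2 is a terminal methylene carbon and N8 is an amine nitrogen bearing the former H2. In both members the right-hand side has the H2-N8 bond, which the left-hand side lacks, and the H2-C2 bond is gone. C2-C9 rises to a double bond, and C5-C7 rises to a double bond. C9-C5 drops to a single bond, and C7-N8 drops to a single bond. The one group that is changed is the substituent on N8: a cyclopropyl group in the cyclopropyl member, a 3-nitrophenyl group in the 3-nitrophenyl member. On both sides of each reaction this group is bonded through a ring carbon directly to N8, an atom whose bonds change. Its neighbour on N8 is C7 on the left-hand side, C7 and H2 on the right-hand side. The nitro group of the 3-nitrophenyl member is further off, on the ring position meta to the carbon bonded to N8.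

The four numbers rest on the structures optimised at B3LYP-D3(BJ)/def2-SVP, on which the harmonic frequencies are computed at the same level; neither the level nor the medium changes: each number is a reaction energy at B3LYP-D3(BJ)/def2-SVP in the gas phase; which member has the lower, that is the more negative, reaction energy is said only for differences above 1.0 kcal/mol; a reaction energy is, for both members, the difference between the reactant and the product, each at its lowest located minimum, left-hand side subtracted from right-hand side; the conditions behind a free energy are an ideal gas at 1 atm for each molecule, and 298.15 K.

The cyclopropyl member has a reaction energy of 6.0 kcal/mol in electronic energy, the 3-nitrophenyl member one of 2.0 kcal/mol; the two differ by 4.0 kcal/mol, with the 3-nitrophenyl member the lower.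

In free energy, 6.9 kcal/mol is computed as the reaction energy of the cyclopropyl member, 2.8 kcal/mol as that of the 3-nitrophenyl member; the difference comes to 4.1 kcal/mol, and the lower value belongs to the 3-nitrophenyl member.

Run the 3-nitrophenyl member's reaction forwards and the cyclopropyl member's backwards, on paper: the energy of that exchange is the 3-nitrophenyl member's reaction energy less the cyclopropyl member's.

From electronic energy to free energy, +0.9 kcal/mol is the shift of the cyclopropyl member's reaction energy and +0.8 kcal/mol that of the 3-nitrophenyl member's; the difference reads -4.0 kcal/mol in electronic energy and -4.1 kcal/mol in free energy and so changes by 0.1 kcal/mol.

From 120 reactions of this class 146 pairs were formed and counted: signs aside, the median is 1.1 kcal/mol for a reaction energy's shift and 0.5 kcal/mol for a difference's change, and 0.9 kcal/mol bounds the change in eight pairs out of ten; of 95 pairs with a lower member in electronic energy, that member is still the lower in free energy in 80, the other one in none, and the call is too close in 15; the pairs counted for the class include this pair.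

Looking ahead to the next pair of this class, carry the difference in electronic energy over unchanged; eight times out of ten the difference in free energy lies within 0.9 kcal/mol of that; in 80 of the 95 ranked pairs the lower member stays the same; for a single reaction energy the median shift is 1.1 kcal/mol: at least twice a difference's 0.5 kcal/mol; the accuracy of the harmonic treatment is not what these counts test.

Held against that rule, this pair's difference changes by 0.1 kcal/mol, within the rule's 0.9 kcal/mol; and the 3-nitrophenyl member keeps the lower reaction energy from electronic energy to free energy.

How often such an estimate holds was counted on some computed cases of the class; for further cases it may hold less often.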